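`C/[CH:9]=[CH:7]\N.C[C:4](N)=[O:8]`

Look at the bonds that have to change. C4-C9 forms and O8-C7 forms, and those are the two new links between `C/[CH:9]=[CH:7]\N` and `C[C:4](N)=[O:8]`. Read the labels with me. C9 and C7 are the two carbons of the alkene; C7 bears the amino group and C9 bears the methyl group. C4 is the carbonyl carbon of the amide and O8 is its oxygen. What comes out? The ring compound `C[C@@:4]1(N)[O:8][C@@H:7](N)[C@H:9]1C`, in which C7-C9 drops to a single bond and C4-O8 drops to a single bond as well. At the saddle point the reacting atoms C4, O8, C7 and C9 form a ring of four atoms.

Where do the structures come from? The saddle point and the minima on both sides of it were optimised at B3LYP-D3(BJ)/def2-SVP in the gas phase. Every other level you will meet here is a single point on those geometries.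

Now the questions. How high is the climb to this four-membered arrangement? And how does that number move when you change the level?

You need a convention to start with: barriers are counted from the separated molecules; unless something else is named they are given in electronic energy, in the gas phase, at B3LYP-D3(BJ)/def2-SVP.

Take the dispersion term as the opening item: at B3LYP-D3(BJ)/def2-SVP, in electronic energy, the D3(BJ) dispersion term lowers the barrier, counted from the separated molecules, by 7.0 kcal/mol.

What happens when you leave the level of the geometry for another one? The calculation gives that going from B3LYP-D3(BJ)/def2-SVP to M06-2X/def2-TZVP//B3LYP-D3(BJ)/def2-SVP, in electronic energy in the gas phase, raises the barrier, counted from the separated molecules, by 1.1 kcal/mol.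

And the remaining level? Here the calculation gives that going from B3LYP-D3(BJ)/def2-SVP to ωB97M-V/def2-TZVP//B3LYP-D3(BJ)/def2-SVP, in electronic energy in the gas phase, moves the barrier, counted from the separated molecules, by 0.1 kcal/mol, which counts as about the same.

Now you can set the barriers themselves side by side, level after level. According to the calculation, the barrier in electronic energy above the separated molecules in the gas phase, always with the saddle point and the minima on both sides as optimised at B3LYP-D3(BJ)/def2-SVP, comes to 45.2 kcal/mol at B3LYP-D3(BJ)/def2-SVP, 52.2 kcal/mol at B3LYP/def2-SVP, 46.2 kcal/mol at M06-2X/def2-TZVP and 45.1 kcal/mol at ωB97M-V/def2-TZVP.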